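Which groups sit on the reacting atoms of `CC(=O)C[CH2:1][N+:4]#[C-:5]>>CC(=O)C[CH2:1][C:5]#[N:4]`? On the left, the methylene carbon C1 carries N4, and N4 carries C5 through a triple bond.

The step drawn here, read from left to right, is a rearrangement of an isocyanide to a nitrile.

What is each molecule? The reactant `[C-:5]#[N+:4][CH2:1]CC(C)=O` is a ketone with an isocyanide group at the end of its chain, bound through N4. The product `CC(=O)C[CH2:1][C:5]#[N:4]` is a ketone with a cyano group at the end of its chain, bound through C5.

What else sits at the reacting atoms? C1 bears two hydrogens and a second methylene carbon, which links it to the ketone carbonyl. In the reactant, N4 has a formal positive charge and the terminal C5 a formal negative charge. In the product, neither atom has a formal charge, and N4 is the terminal atom.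

Which bonds differ between the two sides? C1-C5 forms, and C1-N4 breaks.

Each reaction energy is taken between the reactant and the product, each at its lowest located minimum; electronic energies in the gas phase are used throughout; both levels are run on one set of geometries, from B3LYP-D3(BJ)/def2-SVP.

For this step the calculation gives a reaction energy of -20.4 kcal/mol at B3LYP-D3(BJ)/def2-SVP and of -21.7 kcal/mol at B3LYP-D3(BJ)/def2-TZVP: a shift of -1.3 kcal/mol.

Among the 192 steps counted for this class, the shift has its median at -1.6 kcal/mol; -1.7 kcal/mol to -1.3 kcal/mol holds eight of ten; this step is among those counted and lies at the upper end of that span.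

For a further step of this class, take 1.6 kcal/mol off its reaction energy at B3LYP-D3(BJ)/def2-SVP to estimate the one at B3LYP-D3(BJ)/def2-TZVP; 0.3 kcal/mol is the margin (how far that span reaches from its median); what the margin covers is the shift's spread among the counted steps, not the error of either level.

Worked on this step, -20.4 kcal/mol less 1.6 kcal/mol makes -22.0 kcal/mol, against -21.7 kcal/mol at B3LYP-D3(BJ)/def2-TZVP; the two values lie 0.3 kcal/mol apart, inside the margin.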